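`C[C:9](C)=[NH:3].[H]/[N:6]=[CH:8]\N`

Two methyl groups sit on C9 of `C[C:9](C)=[NH:3]`, and N3 at the other end of its double bond carries one hydrogen. In `[H]/[N:6]=[CH:8]\N` an amino group sits on C8, and N6 at the other end of that double bond carries one hydrogen. The reaction as drawn is `C[C:9](C)=[NH:3].[H]/[N:6]=[CH:8]\N>>C[C:9]1(C)[NH:3][CH:8](N)[NH:6]1`. Two bonds form, C9-N6 and N3-C8, while C9-N3 and C8-N6 each drop to a single bond. The product holds a four-membered ring.

The forecaster reasoned that the amino group should push electron density onto N6 and make it the most nucleophilic site. It reasoned that C9 should be the better acceptor of the two carbons, since the same amino group would dull C8. It expected N6 to reach toward C9 first, and it expected N3 to close onto C8 subsequently. The forecaster argued that charge separation stabilized by the amino group would let C9-N6 form largely before N3-C8 closed. The path should then pass one transition state in two recognizable stages: polar attack on C9 followed by ring closure at C8. That transition state should sit roughly midway between the two ends of the path. The forecaster judged the barrier by the four-membered ring being built and the two pi bonds being lost. It assumed that the methyl groups on C9 would hinder the attack of N6.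

From here on, energies are given in electronic energy at B3LYP-D3(BJ)/def2-SVP in the gas phase, unless something else is named, and a barrier is counted from the complex of the two partners. Throughout, the bond orders are of Wiberg's kind, in the IAO basis and the charges are IAO charges. Where does the transition state lie? The transition state comes at 51% of the stretch of the path in which the bonds change. The blind forecast that the transition state would be central holds: judged by how far the bond changes have come, the transition state is central. The bonds to read on this part of the path are C9-N6 and N3-C8. At 50% of the stretch of the path in which the bonds change the electronic energy at B3LYP-D3(BJ)/def2-SVP in the gas phase is 50.8 kcal/mol above the complex of the two partners, with C9-N6 at 1.55 Å (bond order 0.79), N3-C8 at 2.37 Å (0.25). How high is the climb to that point? The calculation gives a 50.9 kcal/mol barrier in electronic energy above the complex of the two partners at B3LYP-D3(BJ)/def2-SVP in the gas phase; beside it stands a 50.5 kcal/mol barrier in electronic energy above the complex of the two partners at ωB97M-V/def2-TZVP//B3LYP-D3(BJ)/def2-SVP in the gas phase. The blind forecast of 30.0 kcal/mol for the barrier in electronic energy above the complex of the two partners at B3LYP-D3(BJ)/def2-SVP in the gas phase lies 20.9 kcal/mol under the calculated value.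

Do C9-N6 and N3-C8 change together or one after the other? At the transition state, N3-C8 is less advanced than C9-N6. C9-N6 is half changed at 34% of the stretch of the path in which the bonds change, and N3-C8 is half changed at 62% of that stretch. On the sequence of the two bonds, the blind forecast that C9-N6 would change before N3-C8 along the path has the numbers leaning its way: they put C9-N6 ahead, though not by enough on every measure for a firm call. Now the form of the path. The forecast that the path would run in two stages does not hold: the path runs in one stage.

Next, the bond to look at is N3-C8. At 99% of the stretch of the path in which the bonds change the electronic energy at B3LYP-D3(BJ)/def2-SVP in the gas phase is 22.1 kcal/mol above the complex of the two partners, with C9-N6 at 1.45 Å (bond order 0.98), N3-C8 at 1.68 Å (0.85). At 99% of that stretch the path is not yet at its end: the energy there lies 15.7 kcal/mol above the minimum at the product end of the path. The step has a reaction energy in electronic energy between the minima at the two ends of the path at B3LYP-D3(BJ)/def2-SVP in the gas phase that comes to 6.4 kcal/mol.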